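A: On seeing `CC/[C:6]([CH3:2])=[CH:4]/[C:7](C)=[O:1]>>CC[C:6](=[CH2:2])/[CH:4]=[C:7](/C)[OH:1]`, the forecaster pictured a concerted transfer of H2 through a cycle of C2, C6, C4, C7 and O1.

B: Read the drawing for me before we go on. Which atom carries what?

A: C2 is the methyl carbon on C6, and C6 also bears the ethyl group. C6 is double-bonded to C4. C4 is joined to C7, which bears the carbonyl oxygen O1 and a methyl group. H2 leaves C2 and ends on O1, so H2-C2 breaks and H2-O1 forms. C2-C6 rises to a double bond and C4-C7 rises to a double bond. C6-C4 drops to a single bond and C7-O1 drops to a single bond.

A: As drawn, from left to right, this step is a [1,5] sigmatropic shift of hydrogen from a methyl group, cis to the carbonyl group, to the oxygen of an enone or enal, giving a dienol.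

B: How did the forecaster argue about the height of the climb?

A: The forecaster reasoned that O1 would be a good acceptor. It reasoned that the lone pair of O1 should bring the barrier under the values of a shift between two carbons. It argued that breaking a methyl carbon-hydrogen bond in a neutral molecule with no catalyst would still be costly. The forecaster also reasoned that the dienol would lie above the ketone, since a strong carbonyl double bond would be traded for a weaker carbon-carbon double bond and a hydroxyl. It concluded that those two costs would keep the barrier from reaching a low value.

B: And the saddle point? Where should H2 sit?

A: The forecaster pictured H2 roughly midway between C2 and O1. It expected H2-C2 to be clearly stretched, and it expected H2-O1 to be still unfinished. It judged the transition state central.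

B: Then on to the calculation. On what terms are its energies given?

A: Unless something else is named, an energy here is an electronic energy at ωB97M-V/def2-TZVP on geometries from B3LYP-D3(BJ)/def2-SVP in the gas phase, and a barrier is counted from the reactant at its lowest located minimum.

B: How high is the climb?

A: The calculation gives a barrier of 30.5 kcal/mol in electronic energy above the reactant at its lowest located minimum at ωB97M-V/def2-TZVP//B3LYP-D3(BJ)/def2-SVP in the gas phase. The blind forecast of 35.0 kcal/mol for the barrier in electronic energy above the reactant at its lowest located minimum at ωB97M-V/def2-TZVP//B3LYP-D3(BJ)/def2-SVP in the gas phase lies 4.5 kcal/mol over the calculated value.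

B: How do the two ends of the step compare?

A: Between reactant and product stands an 11.1 kcal/mol reaction energy in electronic energy between the separate, relaxed molecules of the two sides at ωB97M-V/def2-TZVP//B3LYP-D3(BJ)/def2-SVP in the gas phase.

B: Now the moving hydrogen. What about the bond it leaves?

A: The optimised structures have H2-C2 measuring 1.10 Å at the reactant end of the path and H2-C2 measuring 1.40 Å at the transition state. The forecast of 1.40 Å for H2-C2 is exactly the calculated value and counts as a hit.

B: And the bond it is making?

A: The path closes with H2-O1 measuring 0.97 Å at the product end of the path, and the saddle point has H2-O1 measuring 1.24 Å at the transition state. The forecast of 1.28 Å for H2-O1 is 0.04 Å longer than the calculated value and counts as a hit.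

B: How do the charges stand on the three atoms of the transfer?

A: Charges are IAO charges and bond orders are Wiberg bond orders in the IAO basis, at B3LYP-D3(BJ)/def2-SVP. The moving atom carries a charge of 0.17 e on H2 at the reactant end of the path, then a charge of 0.27 e on H2 at the transition state. The methyl carbon carries a charge of -0.40 e on C2 at the reactant end of the path, then a charge of -0.47 e on C2 at the transition state. The oxygen carries a charge of -0.43 e on O1 at the reactant end of the path, then a charge of -0.44 e on O1 at the transition state.

B: And the bond orders around the cycle?

A: The moving hydrogen shows H2-O1 with a bond order of 0.43 and H2-C2 with a bond order of 0.43. Of the two carbon frame bonds drawn single in the reactant, the calculation has C2-C6 with a bond order of 1.36 and C4-C7 with a bond order of 1.37. Of the two bonds drawn double there, it has C6-C4 with a bond order of 1.38 and C7-O1 with a bond order of 1.41.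

B: How far has the transfer come at that point?

A: H2-O1 stands at 52% of its change in bond order, and H2-C2 stands at 56% of its change in bond order. The two forming and breaking bonds have made 54% of their change in bond order on average. H2-C2 and H2-O1 are about equally far along at the transition state. As for the course of the step, the path has a single stage. On the look of the saddle point, the blind forecast that the transition state would be central holds: the transition state is central.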